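`CC(=O)[CH:7]=[N+:9]=[N-:8].FC(F)(F)[N:1]=[CH2:5]`

The bonds C7-C5 and N8-N1 have to be made in `CC(=O)[CH:7]=[N+:9]=[N-:8].FC(F)(F)[N:1]=[CH2:5]>>CC(=O)[C@H:7]1[N:9]=[N:8][N:1](C(F)(F)F)[CH2:5]1`. As drawn, from left to right, this step is a 1,3-dipolar cycloaddition of a diazo compound to an imine.

What does the diazo compound bring to the step? It is `CC(=O)[CH:7]=[N+:9]=[N-:8]`. Its carbon C7 carries one hydrogen and an acetyl group, and the carbonyl carbon of that group is bonded directly to C7. From C7 an open chain runs through N9 to the end nitrogen N8. As drawn, C7 is joined to N9 by a double bond, N9 is joined to N8 by a double bond, N9 bears a formal positive charge and N8 a formal negative charge.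

What does the imine bring? It is `FC(F)(F)[N:1]=[CH2:5]`. Its reacting atoms are joined by a double bond. C5 is a methylene end with two hydrogens, and N1 carries the trifluoromethyl group.

Which atoms are joined to which? C7 of the diazo compound is bonded to the methylene end C5, and C7-C5 forms. The end nitrogen N8 is bonded to N1, and N8-N1 forms. The two ends of the chain through C7, N9 and N8 are thereby tied to the two atoms of the imine.

What becomes of the bonds already present? No bond breaks outright. C7-N9 drops to a single bond. C5-N1 drops to a single bond. N9-N8 is drawn double on both sides of the arrow.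

What is new in the product? It is `CC(=O)[C@H:7]1[N:9]=[N:8][N:1](C(F)(F)F)[CH2:5]1`, with a five-membered ring of two carbons and three nitrogens and no formal charges. C7 now bears the acetyl group and its hydrogen as a stereocentre, drawn in one configuration.

Barriers from the separated molecules, in electronic energy, in the gas phase, on geometries optimised at B3LYP-D3(BJ)/def2-SVP.

The barrier of this step: 18.5 kcal/mol at B3LYP/def2-SVP; 12.3 kcal/mol at B3LYP-D3(BJ)/def2-SVP; the move, -6.2 kcal/mol. Of its class 46 steps are computed alike: for them that move has a median of -8.5 kcal/mol, and eight of ten lie between -10.2 kcal/mol and -6.5 kcal/mol: this step lies over the upper end of that span. A next step of this class computed alike: its barrier at B3LYP/def2-SVP plus the class's median, give or take 2.0 kcal/mol, is what to expect at B3LYP-D3(BJ)/def2-SVP: it held in eight of ten or more of these steps. On this step itself 18.5 kcal/mol with the median added gives 10.0 kcal/mol, 2.3 kcal/mol from the 12.3 kcal/mol at B3LYP-D3(BJ)/def2-SVP: outside that allowance; taken as it is, the barrier at B3LYP/def2-SVP misses that at B3LYP-D3(BJ)/def2-SVP by 6.2 kcal/mol; this step is one of the 46 steps counted.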